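Question: how high is the barrier for the contraction of `N#Cc1ncc[nH]1` to `[H]/N=C(\C#N)N1C=C1`, and what does its transition state look like, as judged from the structures alone and then from the calculation?

The forecaster could see the two drawn structures, the list of bonds that change, and the method and medium that would be used. It could see no energy, no length and no bond order. The labelled reaction is `N#C[c:7]1[n:9][cH:1][cH:8][nH:3]1>>[H]/[N:3]=[C:7](\C#N)[N:9]1[CH:1]=[CH:8]1`. In the reactant a ring of five atoms holds C8 bonded to N3, the nitrogen that carries the hydrogen. In the product C8-N3 breaks and N9-C8 forms, so N9, C1 and C8 close a ring of three atoms. N3 ends outside the ring as an imine nitrogen on C7, the carbon that bears the cyano group. The reacting atoms N9, C8, N3 and C7 form a ring of four atoms at the transition state.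

The forecaster reasoned that C8 migrates from N3 to N9 across C7. It reasoned that the cyclic delocalisation of the five-membered ring would be given up, and that a small unsaturated ring with a nitrogen lone pair would be costly to build. The cyano group was thought to help the developing imine, but the forecaster held that this would not offset the cost. The product should therefore lie high above the reactant. On that ground the forecaster expected a transition state like the product. The new bond should be close to its final length there. The old bond was expected to be clearly broken, while C8 should still stay within bridging distance of N3. The barrier should be beyond what thermal chemistry allows, and the forecaster guessed a value in the range it thought usual for rearrangements of this kind.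

Now the calculation, geometry before energy. The saddle point has a single imaginary frequency of 354i cm-1, and the path runs in one stage. For the bond being made, the calculation gives N9-C8 at 2.03 Å at the transition state, to be set beside N9-C8 at 1.49 Å at the product end of the path. For the bond being given up, it gives C8-N3 at 1.37 Å at the reactant end of the path and C8-N3 at 2.59 Å at the transition state.

How far has each bond changed? Here by bond order is meant the Wiberg bond order in the IAO basis, by charge the IAO charge, at B3LYP-D3(BJ)/def2-SVP. The calculation finds that C8-N3 has made 89% of its change in bond order at the transition state, and that N9-C8 has made 70% of its change in bond order. As for the sequence, along the path N9-C8 lags behind C8-N3. The motion across the saddle point is divided in its own way: N9-C8 makes up 89% of the stretching of the two forming and breaking bonds in the imaginary mode. The remaining ring bonds have moved as well, with a bond order of 1.68 for C7-N3 at the transition state and a bond order of 1.22 for C7-N9. On the departing nitrogen the calculation gives a charge of -0.21 e on N3 at the reactant end of the path and a charge of -0.48 e on N3 at the transition state.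

For the energies, what follows is electronic energy at M06-2X/def2-TZVP on geometries from B3LYP-D3(BJ)/def2-SVP in the gas phase wherever nothing else is named, with each barrier counted from the minimum at the reactant end of the path. The calculation gives a reaction energy of 92.0 kcal/mol in electronic energy between the minima at the two ends of the path at M06-2X/def2-TZVP//B3LYP-D3(BJ)/def2-SVP in the gas phase. The climb to the saddle point comes out as a barrier of 117.2 kcal/mol in electronic energy above the minimum at the reactant end of the path at M06-2X/def2-TZVP//B3LYP-D3(BJ)/def2-SVP in the gas phase.

The verdicts, guess by guess. On the position of the saddle point along the path: the blind forecast that the transition state would be late holds: the transition state is late. On the forming bond: the blind forecast of 1.60 Å for N9-C8 at the transition state came out 0.43 Å too short. On the breaking bond: the forecast of 2.10 Å for C8-N3 came out 0.49 Å too short. On the height: the blind forecast of 75.0 kcal/mol for the barrier in electronic energy above the minimum at the reactant end of the path at M06-2X/def2-TZVP//B3LYP-D3(BJ)/def2-SVP in the gas phase came out 42.2 kcal/mol too low.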